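In `COC(OC)[CH2:3][OH:4].C1C[C:5](=[O:1])C1>>COC(OC)[CH:3]=[O:4].C1C[CH:5]([OH:1])C1`, the bonds to be made are H3-C5 and H4-O1, and the bonds to be broken are H3-C3 and O4-H4. That is two bonds forming and two breaking, and all four belong to two hydrogen atoms that change molecule. H3 is bonded to C3 in the alcohol and ends on C5 of the ketone. H4 is bonded to O4 of the hydroxyl group and ends on O1, the carbonyl oxygen. C3-O4 rises to a double bond and C5-O1 drops to a single bond. The alcohol ends as the aldehyde `COC(C=O)OC`, and the ketone ends as the alcohol `OC1CCC1`. All five members share this exchange, and all five share the ketone `O=C1CCC1`, a four-membered ring of carbon atoms bearing one carbonyl oxygen. Nothing on that side of the drawing changes from one member to the next.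

What then differs from member to member? The group on C3, and that alone. It is bonded directly to the carbon that gives up H3 and keeps O4. None of the bonds inside the group changes in the drawing, and in every member the group stays on C3 in the aldehyde.

How do the five groups sort, going by the carbon attached to C3? In the dimethoxymethyl member, `COC(CO)OC`, and the difluoromethyl member, `OCC(F)F`, that carbon bears two heteroatoms: two oxygens in the one, two fluorines in the other. A second set has the attached carbon inside a ring: a five-membered ring in the oxazol-2-yl member, `OCc1ncco1`, where it stands between the ring oxygen and the ring nitrogen, and a three-membered ring of carbon atoms in the cyclopropyl member, `OCC1CC1`. The third set is the methoxymethyl member, `COCCO`. Here the attached carbon bears one oxygen and two hydrogens, and that oxygen carries a methyl group.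

Two things stand open. How high is the barrier for each group, and which other quantity moves with it from member to member?

For the energies that come now, energies are given in electronic energy at ωB97M-V/def2-TZVP//B3LYP-D3(BJ)/def2-SVP in the gas phase and a barrier is counted from the separated molecules, unless something else is named. In the calculation, the lowest barrier in electronic energy above the separated molecules at ωB97M-V/def2-TZVP//B3LYP-D3(BJ)/def2-SVP in the gas phase in the series is 30.5 kcal/mol, for the cyclopropyl member. Computed on the same footing, the highest barrier in electronic energy above the separated molecules at ωB97M-V/def2-TZVP//B3LYP-D3(BJ)/def2-SVP in the gas phase in the series is 34.6 kcal/mol, for the difluoromethyl member. Those two stand apart by a range of 4.1 kcal/mol between the lowest and the highest value of the barrier in electronic energy above the separated molecules at ωB97M-V/def2-TZVP//B3LYP-D3(BJ)/def2-SVP in the gas phase in the series. For the chain with two oxygens on the attached carbon, the calculation gives a 32.8 kcal/mol barrier in electronic energy above the separated molecules at ωB97M-V/def2-TZVP//B3LYP-D3(BJ)/def2-SVP in the gas phase for the dimethoxymethyl member. The ring with oxygen and nitrogen in it comes with a 33.1 kcal/mol barrier in electronic energy above the separated molecules at ωB97M-V/def2-TZVP//B3LYP-D3(BJ)/def2-SVP in the gas phase for the oxazol-2-yl member. The chain with a single oxygen on that carbon stands at a 31.8 kcal/mol barrier in electronic energy above the separated molecules at ωB97M-V/def2-TZVP//B3LYP-D3(BJ)/def2-SVP in the gas phase for the methoxymethyl member.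

Which quantities change along with these barriers? Take them one at a time, starting from the two sides of the drawn equation. In rising order of the reaction energy in electronic energy between the separate, relaxed molecules of the two sides at ωB97M-V/def2-TZVP//B3LYP-D3(BJ)/def2-SVP in the gas phase: the cyclopropyl member, 1.9 kcal/mol; the oxazol-2-yl member, 7.6 kcal/mol; the methoxymethyl member, 8.7 kcal/mol; the dimethoxymethyl member, 9.9 kcal/mol; the difluoromethyl member, 12.7 kcal/mol. Does the reaction energy go along with the barrier here? Among the five members, in seven of the eight pairs that differ in both, the lower barrier in electronic energy above the separated molecules at ωB97M-V/def2-TZVP//B3LYP-D3(BJ)/def2-SVP in the gas phase goes with the lower reaction energy between the separate, relaxed molecules of the two sides, in the other one with the higher. The next question goes to the transition state itself.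

From here on, the charges are IAO charges and the bond orders are of Wiberg's kind, in the IAO basis, at B3LYP-D3(BJ)/def2-SVP. Where does that point stand between the two sides of the equation? The transition state is central in all five members.

How is H3 shared between C3 and C5? At the transition state of the dimethoxymethyl member, H3-C3 and H3-C5 are about equally far along. H3-C3 and H3-C5 are about equally far along at the transition state of the difluoromethyl member, and H3-C3 and H3-C5 are about equally far along at the transition state of the methoxymethyl member. For the two members with a ring on C3, the answer takes in H4 as well: at the transition state of the oxazol-2-yl member, H3-C5, H4-O1, H3-C3 and O4-H4 are about equally far along, and H3-C5, H4-O1, H3-C3 and O4-H4 are about equally far along at the transition state of the cyclopropyl member.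

C3 bears the varying group, and it is the atom that gives up H3. What charge does it carry at this point in each member? The optimised structures have C3 with a charge of 0.12 e at the transition state of the dimethoxymethyl member, C3 with a charge of 0.10 e at the transition state of the difluoromethyl member and C3 with a charge of 0.11 e at the transition state of the oxazol-2-yl member. Then come C3 with a charge of 0.15 e at the transition state of the cyclopropyl member and C3 with a charge of 0.14 e at the transition state of the methoxymethyl member.

The remaining hydrogen is H4, between O4 and O1. Two distances describe it, H4-O1 for the bond that forms and O4-H4 for the bond that breaks. How long is each, member by member? In the calculation the two distances are H4-O1 at 1.16 Å at the transition state of the dimethoxymethyl member and O4-H4 at 1.24 Å. Beside these stand H4-O1 at 1.13 Å at the transition state of the difluoromethyl member and O4-H4 at 1.27 Å. The ring with oxygen and nitrogen in it has H4-O1 at 1.19 Å at the transition state of the oxazol-2-yl member and O4-H4 at 1.20 Å. The carbon ring has H4-O1 at 1.21 Å at the transition state of the cyclopropyl member and O4-H4 at 1.18 Å. For the chain with a single oxygen on the attached carbon there remain H4-O1 at 1.17 Å at the transition state of the methoxymethyl member and O4-H4 at 1.22 Å.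

Does the H4-O1 distance at the transition state go along with the barrier? Among the five members, in every pair that differs in both, the lower barrier in electronic energy above the separated molecules at ωB97M-V/def2-TZVP//B3LYP-D3(BJ)/def2-SVP in the gas phase goes with the longer H4-O1 distance at the transition state; in three further pairs the barrier differs though that distance does not. And the O4-H4 distance at the transition state? Among the five members, in every pair that differs in both, the lower barrier in electronic energy above the separated molecules at ωB97M-V/def2-TZVP//B3LYP-D3(BJ)/def2-SVP in the gas phase goes with the shorter O4-H4 distance at the transition state; in three further pairs the barrier differs though that distance does not.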